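`[Pd+:6]<-1(<-[P:2](C(C)C)(C(C)C)CC[P:1]1(C(C)C)C(C)C)[CH2:4][CH2:3]c1ccc(CC[C@@H]2OC(=O)C[C@@H](C2)O)c2c1cccc2`

What sits next to the metal? Pd6 holds P1 and P2 in one chelate ring, and it holds C4, whose neighbour C3 carries H3 and a naphthalene ring. The step reads: `[Pd+:6]<-1(<-[P:2](C(C)C)(C(C)C)CC[P:1]1(C(C)C)C(C)C)[CH2:4][CH2:3]c1ccc(CC[C@@H]2OC(=O)C[C@@H](C2)O)c2c1cccc2>>[PdH+:6]<-1<-2(<-[CH2:4]=[CH:3]1c1ccc(c3ccccc13)CC[C@@H]1OC(=O)C[C@@H](C1)O)<-[P:1](C(C)C)(C(C)C)CC[P:2]2(C(C)C)C(C)C`. In the starting complex Pd6 bears bis(diisopropylphosphino)ethane. At the start H3 and C3 are held by Pd6 in an agostic contact that is not drawn. The step is the loss of a beta hydrogen from a cationic palladium alkyl to the metal. As drawn, Pd6-H3 forms, and C3-H3 breaks; C3 joins Pd6 as part of the bound alkene. The neural network potential OrbMol v2 gave the energies and structures. The complex is a cation with one charge, treated without a counterion. Further along, the naphthalene ring bears a chain that ends in a lactone ring with a hydroxyl group.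

A forecaster was given the kind of step, the drawing and a short note on the start, and no number. The forecaster judged Pd6 an electron-poor cation held by a strongly donating chelate, with C3-H3 already leaning into the vacant site, so that much of the reorganisation seemed paid for and only a short slide of H3 from C3 to the metal remained. C3 was benzylic, and the naphthalene ring seemed likely to ease the step a little by stabilising partial positive charge there and by conjugating with the forming alkene, although that ring and the isopropyl groups crowded the plane and kept C3 from turning freely. The lactone chain with its hydroxyl looked like a spectator. The forecaster also weighed that C4 lay opposite P1, which would put the new hydride opposite the strongly donating P2 and work against an early, very easy transfer, while the electron-rich phosphines helped the metal accept it. It settled on a very small barrier and a late saddle point on a flat surface, with the bond from Pd6 to H3 almost finished and C3-H3 substantially broken.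

What did the calculation find? Take the energies first. OrbMol v2 imitates ωB97M-V/def2-TZVPD, and a small network taught at that level on like steps corrected the electronic energies. Now read the values. Barriers count from the starting minimum, as gas-phase electronic energy. This step has a 2.5 kcal/mol barrier. The barrier belongs to one initial conformer. For the barrier the forecast came to 4.0 kcal/mol, 1.5 kcal/mol too high. The end minus the start is -0.1 kcal/mol, too little to call one the lower. In one direction, forward or back, the barrier is near the error of the method. Zero-point energy is missing from the electronic energies, and a hydrogen moves in this step.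

And the travelling hydrogen? C3-H3 is 1.22 Å before the step and 1.68 Å at the saddle, and the guess for C3-H3 at the saddle point, 1.55 Å, turned out 0.13 Å too short. Pd6-H3 is 1.59 Å at the saddle point and 1.57 Å after the step, and on Pd6-H3 in the transition structure the forecaster offered 1.60 Å, which is 0.01 Å too long. What do the carbons do? Pd6-C3 is 2.30 Å before the step and 2.28 Å at the saddle point. Pd6-C4 moves from 2.05 Å before the step to 2.15 Å at the transition state and to 2.30 Å after the step. Before the step C4-C3 is 1.48 Å, at the transition state 1.41 Å, after the step 1.37 Å. And the phosphorus atoms? At the saddle point Pd6-P2 is 2.32 Å; it is 2.26 Å before the step and 2.36 Å after the step. Pd6-P1 moves from 2.34 Å through 2.29 Å at the saddle point to 2.25 Å. On Pd6, C4 lies opposite P1 at the start and the former H3 opposite P2 at the end, and no rearranged form was calculated. Just this step of the cycle was calculated.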